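The question is what the step `C[C:8](=[CH2:4])[N-:5][N+:1]#[C:9]c1ccccc1>>C[C:8]1=[N:5][N:1]=[C:9](c2ccccc2)[CH2:4]1` makes of the bonds of its reactant. In the reactant `[CH2:4]=[C:8](C)[N-:5][N+:1]#[C:9]c1ccccc1`, a phenyl group sits on C9, a methyl group sits on C8, and C4 is a methylene end with two hydrogens. N5 carries a formal negative charge and N1 a formal positive charge. The step drawn here, read from left to right, is a 1,5-electrocyclisation of an N-vinyl nitrile imine. The product `C[C:8]1=[N:5][N:1]=[C:9](c2ccccc2)[CH2:4]1` is a neutral five-membered ring made of C4, C8, N5, N1 and C9. The one new bond is C9-C4, which joins the two carbon ends of the open chain and closes that ring. Of the multiple bonds drawn in the reactant, the double bond C8-C4 drops to a single bond, and C9-N1, a triple bond in the reactant, is a double bond in the product. N5-C8, a single bond in the reactant, rises to a double bond. C4, doubly bonded in the reactant, is a ring methylene in the product, held by single bonds to C8 and C9. The formal charges on N5 and N1 are gone. Both reaction energies are taken between the reactant and the product, each at its lowest located minimum, the reactant side's energy being taken off the product side's; everything here is at B3LYP-D3(BJ)/def2-SVP in the gas phase, the geometries and harmonic frequencies too; throughout this class one molecule becomes another; 298.15 K, every species an ideal gas at 1 atm. For this step the calculation gives a reaction energy of -40.3 kcal/mol in electronic energy and of -36.7 kcal/mol in free energy: its correction is +3.6 kcal/mol. Of this correction +0.7 kcal/mol is zero-point energy and thermal enthalpy and +2.9 kcal/mol the entropy term. Across all classes, over 14,077 computed steps in which one molecule becomes another (none larger than 26 non-hydrogen atoms), the median correction is 0.0 kcal/mol, four in five from -1.7 kcal/mol to +2.8 kcal/mol; without a class to go by, the estimate is the electronic reaction energy itself, give or take 2.8 kcal/mol. For the 133 steps counted in this class alone the correction has a median of +3.5 kcal/mol and spans +2.4 kcal/mol to +4.0 kcal/mol in four cases of five; the step told here stands inside that range. On a further step of the class the estimate of the reaction energy in free energy is its electronic reaction energy plus 3.5 kcal/mol, give or take 1.1 kcal/mol, that range's farthest reach from its median; such a margin covers the correction alone and says nothing of how accurate either reaction energy is. This step by the coarser rule: -40.3 kcal/mol unchanged, against -36.7 kcal/mol from the calculation, a gap of 3.6 kcal/mol, outside that rule's margin of 2.8 kcal/mol. By the class's median, -40.3 kcal/mol plus 3.5 kcal/mol, the estimate for this step is -36.8 kcal/mol: a gap of 0.1 kcal/mol to the computed -36.7 kcal/mol, inside the class's margin of 1.1 kcal/mol; on this step the class's rule is the closer of the two. B3LYP-D3(BJ)/def2-SVP puts this step's electronic reaction energy too high: on the same geometries ωB97M-V/def2-TZVP gives -51.4 kcal/mol.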